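The question is which bonds change in the step `C[C:8](=[CH2:2])[C:7](c1cccc(Cl)c1)=[N+:1]=[N-:5]>>C[C:8]1=[C:7](c2cccc(Cl)c2)[N:1]=[N:5][CH2:2]1`, where its transition state lies and how high its barrier is.

On the drawn reactant, C7 carries the chlorophenyl group and the diazo unit, in which N1 is bonded to C7 and N5 is the terminal nitrogen. The neighbouring atom C8 carries a methyl group and the methylene end C2. The atoms therefore form an open chain that runs C2, C8, C7, N1, N5, and the two ends of this chain are the atoms that join. As drawn, from left to right, this step is a 1,5-electrocyclisation of a vinyldiazo compound to a 3H-pyrazole. The product `C[C:8]1=[C:7](c2cccc(Cl)c2)[N:1]=[N:5][CH2:2]1` is drawn with a five-membered ring. The one bond that forms is C2-N5. C2-C8 and C7-N1 each drop to a single bond, and C8-C7 rises to a double bond.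

Three questions are open. How far has the new bond come at the transition state? What do the bonds along the chain look like there? Does charge shift on the two ends of the chain on the way up?

By bond order is meant the Wiberg bond order in the IAO basis, by charge the IAO charge, at B3LYP-D3(BJ)/def2-SVP. The optimised structure of the saddle point has a single imaginary frequency of 511i cm-1 and C2-N5 at 2.21 Å at the transition state, to be set beside C2-N5 at 1.46 Å at the product end of the path. Its new bond shows a bond order of 0.42 for C2-N5 at the transition state, and C2-N5 has made 38% of its change in bond order. Along the chain, the same structure has a bond order of 1.33 for C8-C7, a bond order of 1.46 for C2-C8 and a bond order of 2.12 for N1-N5. For the two chain ends, the starting charges are -0.31 e on C2 at the reactant end of the path and -0.12 e on N5. At the saddle point, the calculation has -0.34 e on C2 at the transition state and -0.08 e on N5. The transition state is early, and the path has a single stage.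

That leaves the energies. What follows is electronic energy at ωB97M-V/def2-TZVP on geometries from B3LYP-D3(BJ)/def2-SVP in the gas phase, with each barrier counted from the reactant at its lowest located minimum, wherever nothing else is named. The climb to this saddle point comes out as a barrier of 24.8 kcal/mol above the reactant at its lowest located minimum, in electronic energy at ωB97M-V/def2-TZVP//B3LYP-D3(BJ)/def2-SVP in the gas phase. The step ends with a reaction energy of -16.5 kcal/mol between the reactant and the product, each at its lowest located minimum, in electronic energy at ωB97M-V/def2-TZVP//B3LYP-D3(BJ)/def2-SVP in the gas phase.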